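`[CH:6]#[N+:5][O-:9].COc1ccc(C[C:8]#[CH:4])cc1`

C6 of the nitrile oxide `[CH:6]#[N+:5][O-:9]` bears a hydrogen and is triply bonded to the positively charged N5, which carries O9 with the negative formal charge. The second molecule, `COc1ccc(C[C:8]#[CH:4])cc1`, is a terminal alkyne: C4 bears a hydrogen, and C8 bears a methylene group. That methylene group links the alkyne to a benzene ring, and a methoxy group stands on the ring carbon opposite the methylene group. The reacting ends of the nitrile oxide are C6 and O9; those of the alkyne are C4 and C8. Two bonds form: C6-C4 joins the two hydrogen-bearing carbons, and O9-C8 joins the oxygen to the alkyne carbon that holds the methylene group. The triple bonds C6-N5 and C4-C8 each drop to a double bond. The product `COc1ccc(C[c:8]2[o:9][n:5][cH:6][cH:4]2)cc1` has a new ring of five atoms, in which C8 bears O9 and the methylene group, and C6 and C4 each bear a hydrogen. Of this reaction's class 42 reactions are computed by us and summarised on a card (the numbers of one class's reactions, counted together); each is, as drawn, a 1,3-dipolar cycloaddition of a nitrile oxide to an alkyne; without exception they pair a nitrile oxide with a terminal alkyne; where a reaction has more than one path, the card counts the one that bonds the substituted carbon of the alkyne to the oxygen end of the dipole. Energies are electronic energies at ωB97M-V/def2-TZVP//B3LYP-D3(BJ)/def2-SVP in the gas phase; a barrier counts from the separated molecules. The card's median barrier is 11.2 kcal/mol, and eight of ten of its barriers lie between 8.6 kcal/mol and 14.7 kcal/mol. The card checks itself: one member is left out and estimated by the median of the rest, and so each in turn; the mean miss is 2.3 kcal/mol, and for 50% of the members the estimate comes within two kcal/mol. The estimate for this reaction is 11.1 kcal/mol: the median of the members beside it. Computed, this reaction's barrier comes to 15.3 kcal/mol. That lies over the upper end of the span of the card's middle eight tenths. The estimate stands 4.2 kcal/mol too low, which is larger than the 2.3 kcal/mol that the card errs by on the mean. At the saddle point, for C6-C4 eight of ten of the card's reactions have 2.10 Å to 2.21 Å, the card estimates 2.16 Å, and the calculation gives 2.21 Å; for O9-C8 eight of ten of the card's reactions have 2.39 Å to 3.02 Å, the card estimates 2.68 Å, and the calculation gives 2.45 Å.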